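On seeing `C=C/[C:4](=[CH:2]\O)[CH2:7][C:1](N)=O>>C=C[C:4]([CH:2](O)[C:1](N)=O)=[CH2:7]`, the forecaster thought of a thermal shift of the amide carbon across a three-carbon unit.

What do the drawings say? In the reactant, C4 carries a double bond to C2, and C2 bears the hydroxyl group. C7 is a methylene group between C4 and the amide carbon C1. In the product, C1 sits on C2, which now bears both the hydroxyl group and the amide group, and C7 has become a terminal methylene group. The vinyl group stays on C4 on both sides. One bond forms, C2-C1, and one breaks, C1-C7. C4-C7 rises to a double bond, and C2-C4 drops to a single bond.

What would such a move cost? The forecaster reasoned that a simple suprafacial shift would have no favourable orbital pathway. It expected an electronically poor transition state. The forecaster pictured C1 partly detached from both C7 and C2. The allyl fragment C7-C4-C2 was thought to carry partial radical or zwitterionic character, with some help from the hydroxyl group and the vinyl group, though counting on the vinyl group was probably a mistake, as it sits on the middle carbon and an allyl radical or charge lies mainly on the ends. The forecaster judged the amide carbon a reasonable migrating centre because its carbonyl could accept charge. Even so, it expected a barrier of the order found for concerted acyl migrations.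

How should the transition state look? The forecaster reasoned that breaking and forming would be coupled in a single bridged structure. It expected a nearly symmetric arrangement. The forming C2-C1 distance should be slightly the shorter of the two, it argued, because it took C2 to be the better partner for the electrophilic acyl carbon, a premise that is probably mistaken, as an enol is nucleophilic at the far carbon, not at the one that bears the hydroxyl group. The forecaster concluded that the transition state should sit in a central position along the path.

How do the two ends of the path compare, and how high is the pass between them? Energies are given in electronic energy at ωB97M-V/def2-TZVP//B3LYP-D3(BJ)/def2-SVP in the gas phase, unless something else is named, and a barrier is counted from the minimum at the reactant end of the path. The calculation gives a reaction energy in electronic energy between the minima at the two ends of the path at ωB97M-V/def2-TZVP//B3LYP-D3(BJ)/def2-SVP in the gas phase that comes to -0.2 kcal/mol. For the pass itself, keeping the structures of the saddle point and of the minima on both sides as B3LYP-D3(BJ)/def2-SVP gave them, the barrier in electronic energy above the minimum at the reactant end of the path in the gas phase is 86.3 kcal/mol at B3LYP-D3(BJ)/def2-SVP, 86.7 kcal/mol at M06-2X/def2-TZVP and 88.2 kcal/mol at ωB97M-V/def2-TZVP. The blind forecast of 43.0 kcal/mol for the barrier in electronic energy above the minimum at the reactant end of the path at ωB97M-V/def2-TZVP//B3LYP-D3(BJ)/def2-SVP in the gas phase lies 45.2 kcal/mol under the calculated value.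

What of the bond that breaks? The optimised reactant has a C1-C7 distance of 1.53 Å at the reactant end of the path, and the saddle point has a C1-C7 distance of 2.12 Å at the transition state. The forecast of 2.22 Å for C1-C7 is 0.10 Å longer than the calculated value and counts as a hit.

What of the bond that forms? The structure at the far end has a C2-C1 distance of 1.55 Å at the product end of the path, and the saddle point has a C2-C1 distance of 2.16 Å at the transition state. The forecast of 2.15 Å for C2-C1 is 0.01 Å shorter than the calculated value and counts as a hit. Set side by side, C1-C7 at the transition state, 2.12 Å, is shorter than C2-C1, 2.16 Å.

What happens to the charges on the three carbons involved in the shift? By bond order is meant the Wiberg bond order in the IAO basis, by charge the IAO charge, at B3LYP-D3(BJ)/def2-SVP. The migrating carbon starts with 0.44 e on C1 at the reactant end of the path and comes to 0.45 e on C1 at the transition state. The carbon it leaves starts with -0.28 e on C7 at the reactant end of the path and comes to -0.44 e on C7 at the transition state. The carbon it goes to starts with 0.08 e on C2 at the reactant end of the path and comes to 0.02 e on C2 at the transition state.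

How far have the bonds come at the saddle point? The pair that forms and breaks shows C2-C1 with a bond order of 0.27 and C1-C7 with a bond order of 0.34. The three-carbon unit shows C4-C7 with a bond order of 1.17 and C2-C4 with a bond order of 1.23. In terms of progress, C2-C1 stands at 28% of its change in bond order, and C1-C7 stands at 66% of its change in bond order. C1-C7 is further along than C2-C1 at the transition state. On average the two forming and breaking bonds stand at 47% of their change in bond order at the transition state, and the saddle point has a synchronicity of 0.60 at the transition state. Along the path the bonds change in one stage. As to the place of the saddle point on the path, the blind forecast that the transition state would be central holds: the transition state is central.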